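Let us start with what stands on the board. For the benzyl member we draw `C[BH-:4](C)[N+:1](Cc1ccccc1)=[CH2:9]>>C[B:4](C)[N:1](Cc1ccccc1)[CH3:9]`, and for the acetoxymethyl member we draw `CC(=O)OC[N+:1]([BH-:4](C)C)=[CH2:9]>>CC(=O)OC[N:1]([B:4](C)C)[CH3:9]`. Look at the atoms in the middle of each drawing. B4 carries two methyl groups and H4, and it bears a formal negative charge. C9 is a methylene end, double-bonded to N1, and N1 bears a formal positive charge. H4 is the atom that moves, from B4 to C9: H4-C9 forms, B4-H4 breaks, and C9-N1 drops to a single bond.

The one thing we change sits on N1, the atom bonded to both B4 and C9. The varied group is part of neither H4-C9 nor B4-H4, yet it stands right next to both ends of the hydrogen's path. The two groups share a methylene bound to N1, and what hangs on that methylene differs. The benzyl group puts a phenyl ring there, the acetoxymethyl group an oxygen bearing an acetyl group.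

Two questions are open. What happens to the height of the step when one group is traded for the other? And what does the saddle point look like with each group in place?

We need a convention for the energies: what follows is electronic energy at ωB97M-V/def2-TZVP on geometries from B3LYP-D3(BJ)/def2-SVP in the gas phase wherever nothing else is named, with each barrier counted from the reactant at its lowest located minimum. How high is the step with each group on N1? In the calculation, from the acetoxymethyl member to the benzyl member the barrier in electronic energy above the reactant at its lowest located minimum at ωB97M-V/def2-TZVP//B3LYP-D3(BJ)/def2-SVP in the gas phase goes up by 3.7 kcal/mol, from 24.2 kcal/mol to 27.9 kcal/mol.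

Now the saddle point of each member. Where on the path does it stand? Here the calculation is plain: the transition state is early in both members.

We need a second convention for the bonds: the bond orders are of Wiberg's kind, in the IAO basis, at B3LYP-D3(BJ)/def2-SVP. We take the new bond to begin with: how far has H4-C9 come with the benzyl group on N1, and how far with the acetoxymethyl group? Then the bond that breaks: how far has B4-H4 gone in each? And how evenly do the two change? The two members are about the same in the mean share of their change in bond order that the two forming and breaking bonds have made, the share of its change in bond order that H4-C9 has made, the share of its change in bond order that B4-H4 has made and the synchronicity, all at the transition state.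

Where does the shift leave each member? The benzyl member ends at `C[B:4](C)[N:1]([CH3:9])Cc1ccccc1`, the acetoxymethyl member at `C[B:4](C)[N:1]([CH3:9])COC(C)=O`. In both products C9 is a methyl group on N1, and neither N1 nor B4 carries a formal charge. For the whole step, the computed result is that the reaction energy in electronic energy between the reactant and the product, each at its lowest located minimum at ωB97M-V/def2-TZVP//B3LYP-D3(BJ)/def2-SVP in the gas phase for the acetoxymethyl member, -39.5 kcal/mol, is lower than that for the benzyl member, -36.0 kcal/mol.

We close the board with a second pair of computed barriers: the barrier in electronic energy above the reactant at its lowest located minimum at B3LYP-D3(BJ)/def2-SVP in the gas phase for the acetoxymethyl member, 25.4 kcal/mol, is lower than that for the benzyl member, 28.5 kcal/mol.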